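The reactant `[CH2:2]=[C:4]([NH2:7])[N:3](C)[C:8]#N` is built around one alkene carbon, C4. Three groups sit on C4: a terminal methylene group, C2; an amino group, N7; and a second nitrogen, N3. N3 in turn carries a methyl group and the cyano carbon C8. With labels for channel 1 the reactant is written `C=[C:4]([NH2:7])[N:3](C)[C:8]#N`, and for channel 2 `C[N:3]([C:8]#N)[C:4](N)=[CH2:2]`.

Both channels take the cyano group off N3 and hand it to another atom nearby. In channel 1 the taker is the amino nitrogen: N3-C8 breaks, N7-C8 forms and C4-N7 breaks. N3-C4 rises to a double bond. The product side is two molecules, `C=[C:4]=[N:3]C` and `N#[C:8][NH2:7]`. In channel 2 the taker is the methylene carbon: N3-C8 breaks and C2-C8 forms. C4-N3 rises to a double bond, and C2-C4 drops to a single bond. The product side is one molecule, `C/N=C(\N)CC#N`. In each channel the reacting atoms form a ring of four atoms at the transition state.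

What would one say from the drawings alone? The forecaster reasoned that breaking two bonds for one made should be costly in channel 1. It thought that pulling the amino group off the alkene carbon would cost a great deal, and it thought that two small fragments would lie well above the reactant. It reasoned that the transition state would have to lie above those fragments. For channel 2, the forecaster pictured the methylene carbon as fed by both nitrogen lone pairs, and it expected that carbon to reach for the cyano carbon. The forecaster argued that the amino group would stay in place, and that the product would lie below the reactant. The forecaster expected that channel 2 would have the lower barrier, and it expected a clear gap between the two.

A word on the bookkeeping: the charges are IAO charges and the bond orders are of Wiberg's kind, in the IAO basis, at B3LYP-D3(BJ)/def2-SVP on the data set's geometries. For channel 1 the calculation finds that N3-C8 stands at 83% of its change in bond order at the transition state of channel 1, and that N7-C8 stands at 80% of its change in bond order. For the bond between the amino group and the alkene carbon, C4-N7 stands at 32% of its change in bond order. By the calculation, at the transition state of channel 1, N3-C8 is further along than C4-N7, and the transition state of channel 1 is late. For channel 2 the calculation finds that N3-C8 stands at 24% of its change in bond order at the transition state of channel 2, and that C2-C8 stands at 47% of its change in bond order. The calculation puts -0.47 e on C2, the methylene carbon that takes up the cyano group. By the calculation, the transition state of channel 2 is early.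

Now the energies, and the convention for them: barriers are counted from the reactant as the data set optimised it on its own; unless something else is named they are given in electronic energy, in the gas phase, at B3LYP-D3/TZVP. The energies are the RGD1 data set's own, at B3LYP-D3/TZVP; the set assigned each saddle point to its reaction with a trained classifier and reports no path followed from any of them at a DFT level; bond orders and charges are ours, at B3LYP-D3(BJ)/def2-SVP on the data set's geometries. On the two barriers: the blind forecast that channel 2 would have the lower barrier holds: the barrier in electronic energy at B3LYP-D3/TZVP in the gas phase (above the reactant as the data set optimised it on its own) on channel 2, 44.4 kcal/mol, is lower than that on channel 1, 66.8 kcal/mol. The calculation gives the gap directly: the barrier in electronic energy at B3LYP-D3/TZVP in the gas phase (above the reactant as the data set optimised it on its own) of channel 2 lies 22.4 kcal/mol below that of channel 1. On the size of that gap: the blind forecast of 10.0 kcal/mol for the gap by which channel 2 would lie below the other, both barriers taken in electronic energy at B3LYP-D3/TZVP in the gas phase (above the reactant as the data set optimised it on its own), came out 12.4 kcal/mol too small. By these computed barriers, channel 2 is favoured over channel 1, of the channels that the data set holds from this reactant. On the product sides, the calculation finds that the reaction energy in electronic energy at B3LYP-D3/TZVP in the gas phase (between the molecules of the two sides, each as the data set optimised it on its own) on channel 1, 21.9 kcal/mol, is higher than that on channel 2, -15.8 kcal/mol.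

What sets the two transition states apart? For the bond that both channels give up, the calculation finds that the share of its change in bond order that N3-C8 has made at the transition state of channel 1, 83%, is larger than that at the transition state of channel 2, 24%. At the nitrogen that gives up the cyano group, the calculation finds that the charge on N3 at the transition state of channel 2, -0.13 e, is more positive than that at the transition state of channel 1, -0.41 e. Does the charge on the cyano carbon go along with the barrier? In this pair the lower barrier in electronic energy at B3LYP-D3/TZVP in the gas phase goes with the less positive charge on C8 at the transition state.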